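`c1ccc([N+:6](=[CH2:8])[O-:4])cc1.N#C[C:1](C#N)=[CH2:3]`

Which bonds have to be made and broken among C8, C3, C1, O4 and N6 in `c1ccc([N+:6](=[CH2:8])[O-:4])cc1.N#C[C:1](C#N)=[CH2:3]>>N#C[C:1]1(C#N)[O:4][N:6](c2ccccc2)[CH2:8][CH2:3]1`?

As drawn, from left to right, this step is a 1,3-dipolar cycloaddition of a nitrone to an alkene.

Two bonds form, C8-C3 and O4-C1. No bond is drawn as breaking: C8-N6 drops to a single bond, C3-C1 drops to a single bond, and N6-O4 is drawn as a single bond on both sides of the arrow.

What is the first molecule? The nitrone `[CH2:8]=[N+:6]([O-:4])c1ccccc1` has a phenyl group on N6. N6 carries a formal positive charge, with a double bond to the methylene carbon C8 and a single bond to O4, and O4 carries a formal negative charge. C8 bears two hydrogens and no other group.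

What is its partner? The alkene `[CH2:3]=[C:1](C#N)C#N` has its double bond between C3 and C1. C3 is a methylene end with two hydrogens. C1 bears two cyano groups and no hydrogen.

Which ends meet? The methylene carbon C8 of the nitrone meets the methylene carbon C3 of the alkene, and O4 meets C1, the carbon with the two cyano groups. At the saddle point the reacting atoms form a ring of five atoms.

What is new in the product `N#C[C:1]1(C#N)[CH2:3][CH2:8][N:6](c2ccccc2)[O:4]1`? It has a new ring, closed by C8-C3 and O4-C1, in which O4 stands between N6 and C1. C1 now bears O4, C3 and its two cyano groups. The product has no formal charge on any atom, and the phenyl group stays on N6.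

Gas phase, electronic energies, barriers from the complex of the two partners; the geometries come from B3LYP-D3(BJ)/def2-SVP. A complex of the two molecules lies 10.0 kcal/mol below them at B3LYP-D3(BJ)/def2-SVP, and the saddle point 5.9 kcal/mol below them: counted from the separated molecules the barrier would be negative, so the barriers here count from the complex. The depth of the complex is no sharp number here: in a double-zeta basis close partners borrow each other's basis functions, and that lowers both the complex and the transition state by a few kcal/mol against the separated molecules.

This step's barrier is 4.1 kcal/mol at B3LYP-D3(BJ)/def2-SVP and 5.9 kcal/mol at B3LYP-D3(BJ)/def2-TZVP: it moves by +1.8 kcal/mol. Eight of ten of the 386 steps of its class computed alike show a move between +1.7 kcal/mol and +3.1 kcal/mol, with a median of +2.5 kcal/mol: this step lies inside that span. The barrier at B3LYP-D3(BJ)/def2-SVP with the class's median added came within 0.8 kcal/mol of the barrier at B3LYP-D3(BJ)/def2-TZVP in eight of ten or more of these steps: allow for as much on a next step of the class. For this step the sum is 6.6 kcal/mol and the barrier at B3LYP-D3(BJ)/def2-TZVP 5.9 kcal/mol: 0.7 kcal/mol apart, within the allowance; without the median added the miss is 1.8 kcal/mol; this step is one of the 386 steps counted.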